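Take nothing here on trust, starting with the bonds. In `C1CCC([C:7]#[N+:2][N-:9][CH:4]=[CH2:3])C1>>C1CCC([C:7]2=[N:2][N:9]=[CH:4][CH2:3]2)C1` one new bond has to be made, C7-C3, and the drawing shows no bond that breaks outright. As drawn, from left to right, this step is a 1,5-electrocyclisation of an N-vinyl nitrile imine. C7 carries the cyclopentyl ring and starts in a triple bond to N2; C3 is the methylene end of the vinyl group on N9. On the left, N2 bears the formal plus charge and N9 the formal minus charge; on the right, neither bears a formal charge. Other drawn bonds change as well: C7-N2 drops to a double bond, N9-C4 rises to a double bond, and C4-C3 drops to a single bond. N9-N2 is drawn single on both sides. N2 sits between C7 and N9 on both sides, and C4 stands between N9 and C3. The right side has a five-membered ring holding both nitrogens, and the cyclopentyl ring hangs on it as a substituent.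

The drawing settles no energy and no order of events. Energies need a convention before anyone quotes one: barriers are counted from the minimum at the reactant end of the path; unless something else is named they are given in electronic energy, in the gas phase, at B3LYP-D3(BJ)/def2-SVP. Bond orders need one as well: the bond orders are of Wiberg's kind, in the IAO basis. Where do C7 and C3 stand on the path, and at what energy? At 3% of the stretch of the path in which the bonds change the electronic energy at B3LYP-D3(BJ)/def2-SVP in the gas phase is 14.9 kcal/mol above the minimum at the reactant end of the path, with C7-C3 at 2.66 Å (bond order 0.15). The path runs in one stage. Where, on that stretch, does the transition state lie? The transition state comes at 29% of the stretch of the path in which the bonds change. How high is that saddle point? The calculation arrives at a barrier in electronic energy above the minimum at the reactant end of the path at B3LYP-D3(BJ)/def2-SVP in the gas phase that comes to 18.8 kcal/mol. Beside it stands a barrier in electronic energy above the minimum at the reactant end of the path at ωB97M-V/def2-TZVP//B3LYP-D3(BJ)/def2-SVP in the gas phase that comes to 15.0 kcal/mol.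

A place on the stretch is one thing; how far has the bond change come at the transition state? Judged by how far the bond change has come at the transition state, 26% (under 40% early, over 60% late), the transition state is early; the per cent of the stretch says where it lies on the way, which is another measure. And C7-C3, the one bond drawn as new: where does it reach half of its change? C7-C3 reaches half of its change at 48% of the stretch of the path in which the bonds change. What do C7 and C3 show on the other side of the saddle point? At 51% of the stretch of the path in which the bonds change the electronic energy at B3LYP-D3(BJ)/def2-SVP in the gas phase is 13.2 kcal/mol above the minimum at the reactant end of the path, with C7-C3 at 2.17 Å (bond order 0.60). The point at 51% of that stretch is not the path's end: its energy stands 49.8 kcal/mol above the minimum at the product end of the path. For the whole step the calculation reports a reaction energy in electronic energy between the minima at the two ends of the path at B3LYP-D3(BJ)/def2-SVP in the gas phase that comes to -36.6 kcal/mol. B3LYP-D3(BJ)/def2-SVP puts this step's reaction energy too high: on the same geometries ωB97M-V/def2-TZVP gives -47.6 kcal/mol.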